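I start with the groups. The alkyne `[CH:5]#[C:2]C(C)(C)F` has a terminal end: C5 carries one hydrogen. Its other carbon, C2, is joined to a carbon that bears a fluorine and two methyl groups. So neither reacting carbon holds the fluorine itself. The partner `C[S:4][OH:1]` has a sulfur, S4, that bears a methyl group and O1. O1 holds H1. I write the whole step out: `CC(C)(F)[C:2]#[CH:5].C[S:4][OH:1]>>CC(C)(F)/[CH:2]=[CH:5]/[S@:4](C)=[O:1]`.

Now I read the bonds off it. C2-H1 forms. C5-S4 forms. O1-H1 breaks. That makes two new bonds and one lost. H1 starts on O1 and ends on C2. S4 stays joined to O1, and the product draws that link as a double bond. The carbon-carbon triple bond of the alkyne is drawn as a double bond in the product. The step drawn here, read from left to right, is a syn addition of a sulfenic acid to an alkyne over five centres, giving the vinyl sulfoxide.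

Next I fix the geometry. The saddle point and the minima on both sides were optimised at B3LYP-D3(BJ)/def2-SVP. That is the geometry's own level. Every other level I meet here is a single point on those geometries. Three things are open. How high is the barrier at each level? What is the reaction energy at each level? By how much does each single point shift the barrier against the geometry's own level?

Unless something else is named, barriers are counted from the separated molecules and given in electronic energy, in the gas phase, at B3LYP-D3(BJ)/def2-SVP. I begin with the geometry's own level. The calculation arrives at a 6.2 kcal/mol barrier above the separated molecules, in electronic energy at B3LYP-D3(BJ)/def2-SVP in the gas phase. I take the single points one at a time, and the first brings a 3.5 kcal/mol barrier above the separated molecules, in electronic energy at PBE0-D3(BJ)/def2-SVP//B3LYP-D3(BJ)/def2-SVP in the gas phase. Then I turn to the pair that shares a method name and differs in basis set. With the first of that pair I write down a 14.1 kcal/mol barrier above the separated molecules, in electronic energy at ωB97X-D/6-311+G(d,p)//B3LYP-D3(BJ)/def2-SVP in the gas phase. With the second I write down an 11.6 kcal/mol barrier above the separated molecules, in electronic energy at ωB97X-D/def2-TZVP//B3LYP-D3(BJ)/def2-SVP in the gas phase. One name remains, on the basis set I just used, and there I note an 11.6 kcal/mol barrier above the separated molecules, in electronic energy at ωB97M-V/def2-TZVP//B3LYP-D3(BJ)/def2-SVP in the gas phase.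

Now the other end of the step, in the same order of levels. I begin again with the geometry's own level. Here the calculation yields a reaction energy of -29.6 kcal/mol between the separate, relaxed molecules of the two sides, in electronic energy at B3LYP-D3(BJ)/def2-SVP in the gas phase. The first single point brings a reaction energy of -34.4 kcal/mol between the separate, relaxed molecules of the two sides, in electronic energy at PBE0-D3(BJ)/def2-SVP//B3LYP-D3(BJ)/def2-SVP in the gas phase. The first of the pair brings a reaction energy of -27.2 kcal/mol between the separate, relaxed molecules of the two sides, in electronic energy at ωB97X-D/6-311+G(d,p)//B3LYP-D3(BJ)/def2-SVP in the gas phase. The second of the pair brings a reaction energy of -36.1 kcal/mol between the separate, relaxed molecules of the two sides, in electronic energy at ωB97X-D/def2-TZVP//B3LYP-D3(BJ)/def2-SVP in the gas phase. For the remaining name I note a reaction energy of -34.5 kcal/mol between the separate, relaxed molecules of the two sides, in electronic energy at ωB97M-V/def2-TZVP//B3LYP-D3(BJ)/def2-SVP in the gas phase.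

That leaves the third question, and I go back to the barrier. I keep the order once more. For the first single point, set against B3LYP-D3(BJ)/def2-SVP, PBE0-D3(BJ)/def2-SVP//B3LYP-D3(BJ)/def2-SVP lowers the barrier, counted from the separated molecules, by 2.7 kcal/mol; both barriers are in electronic energy in the gas phase. Taking the first of the pair, set against B3LYP-D3(BJ)/def2-SVP, ωB97X-D/6-311+G(d,p)//B3LYP-D3(BJ)/def2-SVP raises the barrier, counted from the separated molecules, by 7.9 kcal/mol; both barriers are in electronic energy in the gas phase. Taking the second of the pair, set against B3LYP-D3(BJ)/def2-SVP, ωB97X-D/def2-TZVP//B3LYP-D3(BJ)/def2-SVP raises the barrier, counted from the separated molecules, by 5.4 kcal/mol; both barriers are in electronic energy in the gas phase. And for the remaining name, set against B3LYP-D3(BJ)/def2-SVP, ωB97M-V/def2-TZVP//B3LYP-D3(BJ)/def2-SVP raises the barrier, counted from the separated molecules, by 5.4 kcal/mol; both barriers are in electronic energy in the gas phase.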